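Student: Which bonds change when `OO[C:6]1([OH:9])C[CH2:5]1` meets `[CH2:8]=[O:4]` to give `COCCC(=O)OO`, and how high is the barrier?

Tutor: Begin with the list of bonds. C8-H9 forms and C5-O4 forms. O9-H9 breaks and C5-C6 breaks. Written with its labels the step is `OO[C:6]1([OH:9])C[CH2:5]1.[O:4]=[CH2:8]>>OO[C:6](C[CH2:5][O:4][CH3:8])=[O:9]`.

Now look at what sits on these atoms. In the reactant C6 is a ring carbon of a three-membered ring, and it bears both the hydroxyl group, O9 with H9, and the hydroperoxy group. C5 is a methylene carbon of the same ring. The other reactant has only O4 and C8, joined by a double bond. In the product the small ring is open, C6 is a carbonyl carbon with O9 as its oxygen, and O4 is an ether oxygen between C5 and a methyl group built on C8. Count the reacting atoms round: H9, O9, C6, C5, O4, C8 and back to H9, so the transition state holds a ring of six atoms.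

Two questions are open. How far apart are the atoms of the four bonds at the saddle point? How far has each bond come there?

On the distances, the calculation gives C8-H9 at 1.32 Å and C5-O4 at 2.28 Å and O9-H9 at 1.26 Å and C5-C6 at 2.01 Å at the transition state.

For the second question we need a measure of bonding: the bond orders are of Wiberg's kind, in the IAO basis and the charges are IAO charges, at B3LYP-D3(BJ)/def2-SVP on the data set's geometries. For the hydrogen between its two neighbours the calculation gives C8-H9 with a bond order of 0.44 at the transition state and O9-H9 with a bond order of 0.41. Around C5, which gives up a carbon and takes on an oxygen, the calculation finds that C5-C6 is further along than C5-O4 at the transition state. In shares of the change, C5-C6 has made 59% of its change in bond order at the transition state, and C5-O4 has made 34% of its change in bond order. Compared with the bond of the hydroxyl group, at the transition state, C5-O4 is less advanced than O9-H9.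

What about the two bonds that stay but change their character? For these the calculation gives C6-O9 with a bond order of 1.41 at the transition state and C8-O4 with a bond order of 1.43.

Does the saddle point look like the reactants or like the product? By the calculation, on average the four forming and breaking bonds stand at 48% of their change in bond order at the transition state, and this is a central transition state.

Now the energies, and a word on how they are counted: energies are given in electronic energy at B3LYP-D3/TZVP in the gas phase, unless something else is named, and a barrier is counted from the separate reactants, each as the data set optimised it on its own. The saddle point and the energies, at B3LYP-D3/TZVP, come from the RGD1 data set, which assigned the saddle point to this reaction with a trained classifier and reports no path followed from it at a DFT level; ours, on the data set's geometries, are the bond orders and charges, at B3LYP-D3(BJ)/def2-SVP. For the climb the calculation gives a barrier in electronic energy at B3LYP-D3/TZVP in the gas phase (above the separate reactants, each as the data set optimised it on its own) that comes to 53.0 kcal/mol. How do the two sides compare? The calculation gives a reaction energy of -44.6 kcal/mol in electronic energy at B3LYP-D3/TZVP in the gas phase (between the molecules of the two sides, each as the data set optimised it on its own). For the way back it gives a 97.7 kcal/mol reverse barrier in electronic energy at B3LYP-D3/TZVP in the gas phase (above the product as the data set optimised it on its own). A second calculation, at the more reliable ωB97M-V/def2-TZVP//B3LYP-D3(BJ)/def2-SVP and with each molecule at its lowest located minimum, gives this step a forward barrier of 63.7 kcal/mol.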